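What are the barrier, the lengths of the two new bonds and the look of the transition state for `[CH2:3]=[O+:6][O-:5].c1ccc(S[CH:9]=[CH2:4])cc1>>c1ccc(S[C@@H:9]2[CH2:3][O:6][O:5][CH2:4]2)cc1`?

The forecaster could see the structures, the bonds that change, the level and the medium; it could see no number of the calculation. The step drawn here, read from left to right, is a 1,3-dipolar cycloaddition of a carbonyl oxide to an alkene. Partner A is `[CH2:3]=[O+:6][O-:5]`, which bears C3, O5 and O6, and partner B is `[CH2:4]=[CH:9]Sc1ccccc1`, which bears C4 and C9. On the left, C3 is double-bonded to O6, and O6 carries the terminal oxygen O5. C9 bears the phenylthio group, and C4 is the methylene end of the alkene. C3-C9 and O5-C4 are the new bonds. Each of C3-O6 and C9-C4 drops to a single bond. The product `c1ccc(S[CH:9]2[CH2:3][O:6][O:5][CH2:4]2)cc1` holds a five-membered ring with two neighbouring oxygens. That ring runs through C9, C3, O6, O5 and C4.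

The forecaster reasoned that a carbonyl oxide would be a very reactive dipole with a small gap between its frontier orbitals. It judged the vinyl sulfide to be an electron-rich alkene. It reasoned that the sulfur lone pair would raise the occupied orbital of the alkene and would lower the barrier further. The forecaster expected a low barrier that would still lie above the separated molecules once zero-point energy was included. It reasoned that trading pi-type interactions for sigma bonds in a stable ring would release a great deal of energy. The forecaster concluded that the transition state should be early. Both new bonds should still be long at that point. The forecaster thought the two bonds would not form entirely in step. It assumed that sulfur would polarise the alkene and leave more electron density on C4. It reasoned that O5 would be the end of the dipole that bonds most readily. The forecaster expected O5-C4 to come out somewhat shorter than C3-C9 at the saddle point.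

How high is the saddle point? Turning to the calculation, the level is PBE0-D3(BJ)/def2-TZVP//B3LYP-D3(BJ)/def2-SVP in the gas phase and the energies are given in electronic energy with zero-point energy, unless something else is named; a barrier is counted from the separated molecules. The calculation finds a barrier in electronic energy with zero-point energy above the complex of the two partners at PBE0-D3(BJ)/def2-TZVP//B3LYP-D3(BJ)/def2-SVP in the gas phase that comes to 3.6 kcal/mol. The same saddle point has a barrier in electronic energy with zero-point energy above the separated molecules at PBE0-D3(BJ)/def2-TZVP//B3LYP-D3(BJ)/def2-SVP in the gas phase that comes to -0.7 kcal/mol. The blind forecast of 5.5 kcal/mol for the barrier in electronic energy with zero-point energy above the separated molecules at PBE0-D3(BJ)/def2-TZVP//B3LYP-D3(BJ)/def2-SVP in the gas phase was 6.2 kcal/mol too high. Counted from the separated molecules this barrier is negative: the two first bind to a complex 4.3 kcal/mol below them, and the saddle point still lies below where they started.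

For the whole step the computed result is a reaction energy in electronic energy with zero-point energy between the separate, relaxed molecules of the two sides at PBE0-D3(BJ)/def2-TZVP//B3LYP-D3(BJ)/def2-SVP in the gas phase that comes to -61.9 kcal/mol. What does it cost to bring the partners into the shape of the saddle point? The electronic distortion energy of partner B at B3LYP-D3(BJ)/def2-SVP in the gas phase, 2.6 kcal/mol, is smaller than that of partner A, 4.8 kcal/mol. Against that cost stands an electronic interaction energy of -12.6 kcal/mol between the two distorted partners at the transition state at B3LYP-D3(BJ)/def2-SVP in the gas phase.

How long are the two new bonds at the saddle point? Take C3-C9: the path ends with C3-C9 at 1.55 Å at the product end of the path, and the optimised saddle point has C3-C9 at 2.37 Å at the transition state. The forecast of 2.30 Å for C3-C9 was 0.07 Å too short, which counts as a hit. The oxygen-carbon bond comes next: the path ends with O5-C4 at 1.42 Å at the product end of the path, and the saddle point has O5-C4 at 2.35 Å at the transition state. The forecast of 2.15 Å for O5-C4 was 0.20 Å too short.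

What remains is the look of the transition state, and that calls for bond orders. By bond order is meant the Wiberg bond order in the IAO basis, by charge the IAO charge, at B3LYP-D3(BJ)/def2-SVP. The bond order of C3-C9 at the transition state, 0.24, and that of O5-C4, 0.22, are about the same. Inside the partners, the saddle point carries a C3-O6 bond order of 1.40 at the transition state and a C9-C4 bond order of 1.66. Between the partners, partner B has given up 0.08 e of charge at the transition state, and partner A has taken up 0.08 e of charge at the transition state. How far have the new bonds come? C3-C9 has made 22% of its change in bond order at the transition state, and O5-C4 has made 21% of its change in bond order. The two forming bonds have made 22% of their change in bond order on average, with a synchronicity of 0.97 at the transition state. The path runs in one stage, and at the transition state, C3-C9 and O5-C4 are about equally far along. The blind forecast that the transition state would be early holds: the saddle point is early.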